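Begin at the reactant end of the path, before any bond has started to change: two molecules, each with its drawn bonds intact. The reaction, with its reacting atoms labelled, is `O=[N+]([O-])c1ccc([C:2]#[N+:7][O-:1])cc1.COC(=O)[C:4]#[C:6]C(F)(F)F>>COC(=O)[c:4]1[o:1][n:7][c:2](-c2ccc([N+](=O)[O-])cc2)[c:6]1C(F)(F)F`. The step drawn here, read from left to right, is a 1,3-dipolar cycloaddition of a nitrile oxide to an alkyne.

What is the first molecule? It is the nitrile oxide. Its reacting chain runs through C2, N7 and O1. C2 is triple-bonded to N7, N7 carries a formal positive charge, and O1, singly bonded to N7, carries a formal negative charge. C2 has one further substituent, a benzene ring, and the ring carbon opposite the point of attachment bears a nitro group.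

What is the second molecule? It is the alkyne, and its triple bond joins C4 and C6. C4 bears a methyl ester group, attached through the carbonyl carbon. C6 bears a trifluoromethyl group. Neither alkyne carbon carries a hydrogen.

Which atoms of the two molecules become bonded? The product settles that. In it C2 is bonded to C6 and O1 is bonded to C4, so C2-C6 and O1-C4 are the two bonds that form. No bond breaks as drawn.

What becomes of the bonds that were already there? C2-N7 is drawn triple in the nitrile oxide, and C6-C4 is drawn triple in the alkyne. In the product neither is triple any more: each is a bond of the new ring. N7 and O1 stay bonded to each other, and the formal charges on these two atoms are gone.

What does the product look like around that ring? Going round it, the atoms are C4, O1, N7, C2 and C6, and C6 closes back onto C4, which makes a five-membered ring. Each group stays on the carbon that carried it. The ester group sits on C4, next to O1. The trifluoromethyl group sits on C6, between C4 and C2. The benzene ring with its nitro group sits on C2, next to N7.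

What shape do the reacting atoms take on the way? At the saddle point they form a ring of five atoms.

A bond's progress is the share made of its change in Wiberg bond order from end to end of the path; the energies, electronic, in the gas phase, at B3LYP-D3(BJ)/def2-SVP, count from the complex of the two partners. 14.3 kcal/mol is the barrier, -75.7 kcal/mol the reaction energy. At the saddle point C2-C6 measures 2.22 Å (bond order 0.27) and O1-C4 measures 2.28 Å (bond order 0.20).

The 118 steps of its class, computed alike, have a median of 18% for how far the two forming bonds have come at the saddle point, and eight of ten lie between 16% and 20%; here it is 19% on the mean: this step lies at the upper edge of that span, within a point of its end. Halved at the median of their reaction energies, -76.2 kcal/mol, these steps show a median of 17% at the saddle points of the more downhill half and of 19% in the other half: in this class the bonds have come less far at the saddle points of the more downhill steps; this step is of the less downhill half. Its class beside two others computed alike, in the order of their median reaction energies; each gives that median and the median of how far the bonds have come at the saddle points: this step's own class, 118 steps: -76.2 kcal/mol, 18%; 94 steps of the kind a six-electron ring closure of a dienylketene to a cyclohexa-2,4-dienone: -28.2 kcal/mol, 28%; 54 steps of the kind an ester pyrolysis (syn elimination of an acid from a carboxylic or carbonic ester): +9.6 kcal/mol, 53%. In this step's class the bonds have come within 2 points of the class's median in eight of ten or more of the steps: so much to allow for on a next step of the class; less far the more downhill that next step is.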